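We start where the forecaster started, with the step as drawn on the board: `[H]/[N:7]=[CH:4]/C.C[C:8](C)=[CH:5]O>>C[C:8]1(C)[CH:5](O)[NH:7][CH:4]1C`. The forecaster thought at once of a thermal cycloaddition, with two double bonds combining into a four-membered ring. Let us name the players before we follow that thought: partner A is `C[C:8](C)=[CH:5]O`, which bears C5 and C8, and partner B is `[H]/[N:7]=[CH:4]/C`, which bears C4 and N7. On the drawing, C8 carries two methyl groups and C5 carries the hydroxyl group, while C4 carries one methyl group and N7 carries a hydrogen. The new bonds are C8-C4 and C5-N7, and in the product C8, C5, N7 and C4 make up a ring of four atoms, with the hydroxyl group still on C5. C8-C5 drops to a single bond, and so does C4-N7.

Now we walk through the reasoning from those structures, one step at a time. The forecaster reasoned that a synchronous union of two pi systems of this size would be very high in energy. It concluded that the reaction would take a strongly asynchronous, polar path. The forecaster argued that the hydroxyl group would push electron density into the double bond and make C8 the nucleophilic end. It reasoned that C4 should be the electrophilic end, with N7 bearing the negative charge. The forecaster expected C8-C4 to be the shorter of the two forming distances at the transition state, and it expected a longer distance for C5-N7. The forecaster reasoned that charge separation with no catalyst present would cost real energy, and it thought that the four-membered ring of the product would add to the bill. The forecaster judged the transition state to be central between reactants and product.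

Let us open the calculation and go along the path. The path has a single stage. At the saddle point we meet a single imaginary frequency of 1297i cm-1, and we can ask how that motion divides over the two new bonds. Of the stretching of the two forming bonds in the imaginary mode, C8-C4 makes up 52%, and of the stretching of the two forming bonds in the imaginary mode, C5-N7 makes up 48%.

Next come the distances, one bond at a time. The optimised structure has C8-C4 at 2.02 Å at the transition state, and the forecast of 2.05 Å for C8-C4 came out 0.03 Å too long, which counts as a hit. For the ring's other new bond, the calculation finds C5-N7 at 2.20 Å. The forecast of 2.45 Å for C5-N7 came out 0.25 Å too long. For comparison, the ring of the product shows C8-C4 at 1.56 Å at the product end of the path and C5-N7 at 1.46 Å.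

How far have the bonds come, then? We need a scale on the board: the bond orders are of Wiberg's kind, in the IAO basis and the charges are IAO charges, at B3LYP-D3(BJ)/def2-SVP. At the saddle point we read C8-C4 with a bond order of 0.42 at the transition state and C5-N7 with a bond order of 0.22. The two bonds drawn double show C8-C5 with a bond order of 1.14 and C4-N7 with a bond order of 1.23. On the scale of the whole change, C8-C4 stands at 45% of its change in bond order, and C5-N7 stands at 21% of its change in bond order. On average the two forming bonds stand at 33% of their change in bond order. The blind forecast that the transition state would be central does not hold: this is an early transition state.

What about charge between the two molecules? Partner A has given up 0.27 e of charge at the transition state, and partner B has taken up 0.27 e of charge at the transition state. We can set the two ends of one new bond side by side, atom by atom. For the carbon we write C5 with a charge of 0.05 e at the reactant end of the path, beside C5 with a charge of 0.29 e at the transition state. For the nitrogen we write N7 with a charge of -0.41 e at the reactant end of the path, beside N7 with a charge of -0.70 e at the transition state.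

That brings us to what the step costs. We fix the convention on the board: energies are given in electronic energy at ωB97M-V/def2-TZVP//B3LYP-D3(BJ)/def2-SVP in the gas phase, unless something else is named, and a barrier is counted from the separated molecules. The climb can be taken apart into three terms. The 18.0 kcal/mol of electronic energy to distort partner A, the 20.3 kcal/mol of electronic energy to distort partner B and the electronic interaction energy of 23.1 kcal/mol between them add up to the barrier of 61.4 kcal/mol in electronic energy above the separated molecules at B3LYP-D3(BJ)/def2-SVP in the gas phase. The electronic distortion energy of partner B at B3LYP-D3(BJ)/def2-SVP in the gas phase, 20.3 kcal/mol, is larger than that of partner A, 18.0 kcal/mol. For the step as a whole, the calculation arrives at a barrier in electronic energy above the separated molecules at ωB97M-V/def2-TZVP//B3LYP-D3(BJ)/def2-SVP in the gas phase that comes to 63.0 kcal/mol. The blind forecast of 32.0 kcal/mol for the barrier in electronic energy above the separated molecules at ωB97M-V/def2-TZVP//B3LYP-D3(BJ)/def2-SVP in the gas phase came out 31.0 kcal/mol too low.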